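Which bonds have to be made and which broken in `O=c1o[cH:6][c:2](C(F)(F)F)[cH:5][cH:4]1.FC(F)[C:1]#[CH:9]>>O=C1O[C@H:6]2[C:2](C(F)(F)F)=[CH:5][C@@H:4]1[C:1](C(F)F)=[CH:9]2`? As drawn, from left to right, this step is a Diels-Alder reaction of a 2-pyrone with an alkyne. Two bonds form, C4-C1 and C6-C9, and four bonds change in order while their atoms stay joined. To see which four, take the two molecules one at a time.

Start with the pyrone. You have a six-membered ring: a ring oxygen and a carbonyl carbon, bonded to each other, and a chain of four carbons, C4, C5, C2 and C6, that closes the ring. C4 is bonded to the carbonyl carbon and bears one hydrogen. C6 is bonded to the ring oxygen and bears one hydrogen. C5 bears one hydrogen, and C2 carries the trifluoromethyl group. As drawn, the chain has its double bonds at C4-C5 and C2-C6, with a single bond at C5-C2.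

And the alkyne? Its triple bond is C1-C9. C1 carries the difluoromethyl group, and C9 bears one hydrogen.

Which end meets which? C1 bonds to C4, the ring carbon beside the carbonyl carbon, and C9 bonds to C6, the ring carbon beside the oxygen.

What happens to the bonds of the chain? C4-C5 drops to a single bond. C2-C6 drops to a single bond. C5-C2 rises to a double bond. In the alkyne, C1-C9 drops to a double bond.

What is new in the product? It has a six-membered carbon ring, closed by C4-C1 and C6-C9, and the oxygen and the carbonyl carbon now form a bridge that links C6 and C4. C4 and C6 each bear one hydrogen and have four single bonds. C2 keeps the trifluoromethyl group on its double bond, and C1 keeps the difluoromethyl group on its own.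

Both barriers count from the separated molecules, at B3LYP-D3(BJ)/def2-SVP, with geometries and harmonic frequencies of that level, as ideal gases at 298.15 K and 1 atm each; in this class two molecules meet at the saddle point. From electronic to Gibbs free energy a barrier adds three changes: zero-point energy, thermal enthalpy, and entropy times minus the temperature. A correction of +13.3 kcal/mol leads from 15.8 kcal/mol in electronic energy to 29.1 kcal/mol in free energy. By itself the entropy term is +12.9 kcal/mol: two molecules that moved freely are one unit at the saddle point, and that motion is now vibration. 157 reactions counted for the class: a median correction of +13.5 kcal/mol, four in five between +12.4 kcal/mol and +14.8 kcal/mol; here it lies inside that range. Adding 13.5 kcal/mol to the electronic barrier of each of these reactions gave the one in free energy to within 1.3 kcal/mol in at least four cases in five: the margin to keep. For this reaction the sum is 29.3 kcal/mol, the computed barrier 29.1 kcal/mol: a gap of 0.2 kcal/mol, inside the margin.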